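The 2-chlorophenyl member: `C[c:9]1[n:1][n:6](-c2ccccc2Cl)[c:5](=O)[o:3]1>>C[C:9]#[N+:1][N-:6]c1ccccc1Cl.O=[C:5]=[O:3]`

The 4-chlorophenyl member: `C[c:9]1[n:1][n:6](-c2ccc(Cl)cc2)[c:5](=O)[o:3]1>>C[C:9]#[N+:1][N-:6]c1ccc(Cl)cc1.O=[C:5]=[O:3]`

The two reactions shown share their class: either one, taken from left to right as drawn, is a loss of carbon dioxide from a 1,3,4-oxadiazol-2(3H)-one to a nitrile imine.

The single change between the two structures is where the chlorine atom stands on the phenyl ring. Each left-hand side is one molecule, a five-membered ring of C9, N1, N6, C5 and O3, with a methyl group on C9, a carbonyl oxygen on C5 and the chlorophenyl group on N6. Each right-hand side is two molecules: carbon dioxide, built from C5, O3 and the carbonyl oxygen, and an open chain in which C9, still bearing the methyl group, is triply bonded to N1. In that chain N1 carries a positive formal charge and N6 a negative one. For both members, C9-O3 and N6-C5 break. C5-O3 rises to a double bond, and C9-N1, a ring bond on the left-hand side, is a triple bond on the right-hand side. On both sides the phenyl ring sits directly on N6, an atom whose bonds change, and the chlorine lies off the reacting atoms. Counted from the ring carbon attached to N6, it stands one ring bond away in the 2-chlorophenyl member and three ring bonds away in the 4-chlorophenyl member.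

The reaction energies compared come from the single level B3LYP-D3(BJ)/def2-SVP, for the gas phase; lower means further towards the negative; at 1.0 kcal/mol or less apart, two reaction energies are too close to call; the same structures, optimised at B3LYP-D3(BJ)/def2-SVP, are used for both kinds of energy, and the harmonic frequencies come from that level; either member's reaction energy is a difference between the separate, relaxed molecules of the two sides: right-hand side less left-hand side; free energy is meant at 298.15 K, with each molecule as an ideal gas at 1 atm; where one molecule becomes two, vibration is traded for the free motion of a further molecule, and the entropy so gained puts the reaction energy in free energy below the electronic one.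

In electronic energy, 40.8 kcal/mol is computed as the reaction energy of the 2-chlorophenyl member, 44.4 kcal/mol as that of the 4-chlorophenyl member: a difference of 3.6 kcal/mol, and the 2-chlorophenyl member lies lower.

For the reaction energy in free energy the calculation returns 24.4 kcal/mol for the 2-chlorophenyl member and 28.0 kcal/mol for the 4-chlorophenyl member: a difference of 3.6 kcal/mol, and the 2-chlorophenyl member lies lower.

Subtracting the 2-chlorophenyl member's reaction energy from the 4-chlorophenyl member's gives the energy of a formal exchange: the 4-chlorophenyl member's reaction forwards, the 2-chlorophenyl member's backwards.

On going from electronic energy to free energy the reaction energy of the 2-chlorophenyl member shifts by -16.4 kcal/mol, the one of the 4-chlorophenyl member by -16.4 kcal/mol; the difference is +3.6 kcal/mol both times: unchanged to the tenth.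

For this class the count runs over 86 pairs, which draw on 41 reactions: by size, reaction energies shift by 16.4 kcal/mol in the median and differences change by 0.3 kcal/mol; eight in ten differences change by no more than 0.7 kcal/mol; a lower member is named in electronic energy in 49 pairs; in free energy that member stays lower in 44, gives way in none, and the call is too close in 5; this pair was itself counted.

In the case of one more pair from this class, take the difference in free energy to be its value in electronic energy: within 0.7 kcal/mol of that value eight times out of ten; in 44 of the 49 ranked pairs the lower member stays the same; one reaction energy alone shifts by 16.4 kcal/mol in the median, at least double the 0.3 kcal/mol of a difference; the 0.7 kcal/mol reflects how the differences scatter, not how accurate the harmonic treatment is.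

In this pair the difference is the same to the tenth at both settings, within the rule's 0.7 kcal/mol; the ranking is the same both times: the 2-chlorophenyl member lies lower in electronic energy and in free energy.

How often such an estimate holds was counted on some computed cases of the class; for further cases it may hold less often.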